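`[CH:7]#[N+:9][CH2-:2].CCN(C)[C:5]#[N:3]>>CCN(C)[C:5]1=[N:3][CH2:2][N:9]=[CH:7]1`

`CC[C:7]#[N+:9][CH2-:2].CCN(C)[C:5]#[N:3]>>CCN(C)[C:5]1=[N:3][CH2:2][N:9]=[C:7]1CC`

The two reactions shown share their class: either one, taken from left to right as drawn, is a 1,3-dipolar cycloaddition of a nitrile ylide to a cyano group.

One group is changed: C7 bears a hydrogen in the hydrogen member and an ethyl group in the ethyl member. The left-hand side of each reaction holds two molecules. One is the nitrile ylide, with C7 triple-bonded to N9, N9 bonded to the methylene carbon C2, a formal plus on N9 and a formal minus on C2. The other is common to both members: C5 is triple-bonded to N3 and attached to an amino nitrogen carrying a methyl group and an ethyl group, and that ethyl is not the changed group. The right-hand side of each reaction is one molecule with a ring of five atoms. Its ring runs C5, N3, C2, N9, C7 and back to C5. Two bonds are new there, C7-C5 and C2-N3, and no drawn bond is gone. C5-N3 stands as a double bond in the ring, and the link between C7 and N9 is drawn double as well. N9 and C2 carry no formal charge on this side. The changed group sits directly on C7 on both sides: at the end of the triple bond on the left, and on the ring carbon holding the new C7-C5 bond on the right.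

The same structures, those optimised at B3LYP-D3(BJ)/def2-SVP, are used at both levels; reaction energies are ranked with their signs, the more negative being the lower, and not ranked at 1.0 kcal/mol or less apart; both reaction energies are defined alike: the difference between the separate, relaxed molecules of the two sides, with the left-hand side subtracted; what is compared throughout is the electronic reaction energy in the gas phase.

For the reaction energy at B3LYP/def2-SVP the calculation returns -64.7 kcal/mol for the hydrogen member and -61.7 kcal/mol for the ethyl member: a difference of 3.0 kcal/mol, and the hydrogen member lies lower.

The reaction energies at B3LYP-D3(BJ)/def2-SVP are -70.0 kcal/mol (the hydrogen member) and -69.0 kcal/mol (the ethyl member); the two differ by 1.0 kcal/mol: too close to call.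

On paper, the ethyl member's reaction forwards and the hydrogen member's backwards add up to an exchange, whose energy is the ethyl member's reaction energy less the hydrogen member's.

Between B3LYP/def2-SVP and B3LYP-D3(BJ)/def2-SVP the shifts in reaction energy are -5.3 kcal/mol for the hydrogen member, -7.3 kcal/mol for the ethyl member: the difference goes from +3.0 kcal/mol to +1.0 kcal/mol, a change of 2.0 kcal/mol.

Within the class (38 counted pairs from 30 reactions), this change of level shifts a reaction energy by 6.1 kcal/mol and the difference within a pair by 0.9 kcal/mol, median sizes; in eight pairs out of ten the difference changes by at most 1.8 kcal/mol; for the 31 pairs that can be ranked at B3LYP/def2-SVP, the ranking at B3LYP-D3(BJ)/def2-SVP is the same in 21, reversed in 1 and too close to call in 9; this pair is part of that count.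

If the pair is a new one of this class, take the difference at B3LYP-D3(BJ)/def2-SVP to be its value at B3LYP/def2-SVP: within 1.8 kcal/mol of that value eight times out of ten; the ranking is kept in 21 of 31 ranked pairs; one reaction energy alone shifts by 6.1 kcal/mol in the median, at least double the 0.9 kcal/mol of a difference; the accuracy of either level is not what these counts test.

This pair: a change of 2.0 kcal/mol in the difference, outside the 1.8 kcal/mol that covers eight pairs in ten; and a ranking is possible at B3LYP/def2-SVP (the hydrogen member lower) but not at B3LYP-D3(BJ)/def2-SVP.

How often such an estimate holds was counted on some computed cases of the class; for further cases it may hold less often.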